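The question: for the step `O=C(NC(=S)Nc1n[c:4](C)[cH:3][c:9](n1)OCC)c1oc(cc1)-c1ccccc1Cl.[CH3:2]>>N1=C(NC(=S)NC(=O)c2oc(cc2)-c2c(Cl)cccc2)N=[C:9](OCC)[C@H:3]([CH3:2])[C:4]1C`, how high is the barrier and how long is C3-C2 in the transition state?

At first sight of the structures the forecaster pictured an attack on C3 that would leave the unpaired electron on C4. What happens here is an attack of a small carbon radical at a carbon of a six-membered aromatic ring. The forecaster judged that the distant thiourea and acyl furan portion would have little direct influence on the reacting centre. The forecaster assumed that polar assistance from the ring nitrogens would be limited, since the ethoxy oxygen should donate density to C3. The forecaster thought the two flanking substituents would hardly obstruct the approaching radical. The forecaster argued that a nitrogen-stabilized tertiary radical on C4 should offset some of what the ring gives up. The forecaster reasoned that the intrinsic barrier would lie close to that for methyl addition to a simple arene. The forecaster reasoned that joining two separate species would add a cost in translational and rotational entropy on top of that intrinsic barrier. The forecaster expected the addition to be exothermic in enthalpy with an early transition state, and that the forming bond should remain long. The ring carbon under attack would show only the beginning of pyramidalization, in the forecaster's view.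

The answer now turns to the calculation. Barriers count from the separated molecules, in gas-phase free energy (1 atm, 298 K, low modes after Grimme). The neural network potential OrbMol v2 yielded both energies and geometries.

The height comes first. The addition of the methyl radical to the substrate has a barrier of 18.3 kcal/mol. The blind guess of 18.0 kcal/mol for the barrier turned out 0.3 kcal/mol too low. The step as a whole carries a -6.1 kcal/mol reaction energy, between the isolated, relaxed molecules of the two sides. The path was followed from one initial conformer.

Next come the bonds around the attacked carbon. As drawn, C3-C2 forms, while C3-C4 and C9-C3 each drop to a single bond. In the drawn product C3 carries both its hydrogen and the new methyl group, and C4 carries the unpaired electron. On the side of the ethoxy-bearing carbon, the optimised structures show C9-C3 of length 1.39 Å at the path's reactant end, C9-C3 at 1.42 Å in the transition structure and C9-C3 at 1.50 Å at the end of the path. On the side of the methyl-bearing carbon, the corresponding values are C3-C4 at 1.38 Å at the reactant end of the path, C3-C4 at 1.40 Å at the transition state and C3-C4 at 1.51 Å at the path's product end. The new bond appears as C3-C2 at 1.54 Å at the product end. The length asked for is C3-C2 at 2.18 Å in the transition state. The guess of 2.27 Å for C3-C2 was 0.09 Å too long. The potential was trained to match ωB97M-V/def2-TZVPD. A fit to DFT on steps of this kind raised the energy of the separated reactants by four tenths of a kcal/mol.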